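`Oc1[nH]c[n:8][cH:4]1`

In this reaction one bond forms and one breaks: N8-H4 forms and C4-H4 breaks. Which other reactions change the same two bonds, and what do they tell about this one before its own saddle point is examined? The reactant `Oc1[nH]c[n:8][cH:4]1` is a five-membered ring that holds two nitrogen atoms and three carbon atoms. One ring carbon bears a hydroxyl group, and the nitrogen next to that carbon carries a hydrogen of its own. C4 is the ring carbon on the other side of the hydroxyl-bearing carbon; it carries H4 and is bonded directly to N8, the ring nitrogen that has no hydrogen. In the product `Oc1[nH][cH+][nH:8][c-:4]1` the former H4 stands on N8. C4 is then drawn with a negative formal charge, and the carbon between the two nitrogen atoms with a positive one. The hydrogen moves between two atoms that are themselves neighbours, so the reacting atoms C4, H4 and N8 form a ring of three atoms at the transition state. What do the members share?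

The members of the class share this much: N8-H4 forms, and C4-H4 breaks, from one reactant molecule, in the data set of Grambow, Pattanaik and Green, computed anew at B3LYP-D3(BJ)/def2-SVP. Nothing else is shared by rule. The numbers of the class are counted over 52 of the reactions of this class from the data set of Grambow, Pattanaik and Green that we have computed anew, drawn by lot, each with a path of our own that joins its two ends.

How long are the two bonds where the hydrogen is in transit? For the breaking bond the collected saddle points give a median C4-H4 length of 1.39 Å at the transition states of the class and a 90th-percentile C4-H4 length of 1.60 Å. For the forming bond they give a 90th-percentile N8-H4 length of 1.27 Å. From such numbers a length can be put forward for a case that has been set aside. For the forming bond, the class card's estimate of 1.19 Å for N8-H4 at the transition state, made without this reaction, came out 0.02 Å too long. For the breaking bond, the class card's estimate of 1.39 Å for C4-H4 at the transition state, made without this reaction, came out 0.02 Å too long. The optimised saddle point of this reaction itself has lengths of 1.17 Å for N8-H4 and 1.37 Å for C4-H4 at the transition state. As for its place along the path, the transition state is central.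

How high is the climb? On the convention, energies are given in electronic energy at ωB97M-V/def2-TZVP//B3LYP-D3(BJ)/def2-SVP in the gas phase, unless something else is named, and a barrier is counted from the minimum at the reactant end of the path. The anchor is a median barrier of the class of 75.6 kcal/mol in electronic energy above the minimum at the reactant end of the path. It is a median and is not this reaction's barrier. Beside it stands a median reaction energy of the class of 49.7 kcal/mol in electronic energy. How well does a median of this sort serve when one member is taken out and the others speak for it? The test yields a mean absolute error of 7.1 kcal/mol for the card's own estimate of the barrier in electronic energy (the median of the other members), each member left out in turn. In the same test, for 25% of the members the left-out estimate lies within two kcal/mol of the calculated barrier. Applied to the hydrogen shift from C4 to N8 treated above, the class card's estimate of 75.5 kcal/mol for the barrier in electronic energy above the minimum at the reactant end of the path at ωB97M-V/def2-TZVP//B3LYP-D3(BJ)/def2-SVP in the gas phase, made without this reaction, came out 7.5 kcal/mol too low. That figure is an estimate from other reactions and is kept apart from the calculation of this one. Between the two ends of its own path, the calculation finds a reaction energy of 41.0 kcal/mol in electronic energy between the minima at the two ends of the path at ωB97M-V/def2-TZVP//B3LYP-D3(BJ)/def2-SVP in the gas phase. For the saddle point between them it yields a barrier of 83.0 kcal/mol in electronic energy above the minimum at the reactant end of the path at ωB97M-V/def2-TZVP//B3LYP-D3(BJ)/def2-SVP in the gas phase.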